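The bonds to be made and broken in this step are read, by their atom labels, from the reaction `Cl[c:3]1o[cH:9][cH:8][cH:7]1.C[N:6]=[O:4]>>C[N:6]1[C@@H:9]2O[C@@:3](Cl)([CH:7]=[CH:8]2)[O:4]1`. As drawn, from left to right, this step is a hetero-Diels-Alder reaction of a diene with a heterodienophile. Two bonds form, C9-N6 and C3-O4, and none of the bonds breaks outright; the four other changes are changes of bond order. The diene is the furan `Cl[c:3]1[cH:7][cH:8][cH:9]o1`, a five-membered ring of one oxygen atom and four carbon atoms. C3 and C9 are the two carbons bonded to the ring oxygen, and they are the ends of the diene, whose carbons run C3, C7, C8, C9. C3 carries the chlorine atom and bears no hydrogen, whereas C9, C8 and C7 carry one hydrogen each. The heterodienophile is nitrosomethane, `C[N:6]=[O:4]`: N6 carries a methyl group and is doubly bonded to O4, which carries nothing else. The nitrogen end of this molecule bonds to C9, the diene end with a hydrogen, and the oxygen end bonds to C3, the diene end with the chlorine. C7-C3 drops to a single bond, and C9-C8 drops to a single bond. C8-C7 rises to a double bond. N6-O4 drops to a single bond. The product `C[N:6]1[O:4][C@:3]2(Cl)[CH:7]=[CH:8][C@H:9]1O2` is bicyclic: a new six-membered ring runs through N6, O4, C3, C7, C8 and C9, and the former ring oxygen now bridges C3 and C9. C3 now bears chlorine, O4, C7 and the bridging oxygen, and C9 bears hydrogen, N6, C8 and the bridging oxygen. On geometries from B3LYP-D3(BJ)/def2-SVP throughout: electronic energies in the gas phase, with barriers from the separated molecules. This step's numbers are for its exo transition state, which lies above the endo one. At M06-2X/def2-TZVP this step's barrier is 23.1 kcal/mol, at ωB97M-V/def2-TZVP 22.3 kcal/mol: a move by -0.8 kcal/mol. The class's own record, 638 steps computed alike: a median move of -0.2 kcal/mol, eight of ten from -1.2 kcal/mol to +0.8 kcal/mol: this step lies inside that span. The class's median move, -0.2 kcal/mol, is small: what counts on a next step of this class computed alike is the allowance: the barrier at M06-2X/def2-TZVP with the median added came within 1.0 kcal/mol of the barrier at ωB97M-V/def2-TZVP in eight of ten or more of these steps. For this step the sum is 22.9 kcal/mol and the barrier at ωB97M-V/def2-TZVP 22.3 kcal/mol: 0.6 kcal/mol apart, within the allowance.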